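Look at the two reactants with me, `[O:7]=[CH2:3]` and `C#[C:9][O:6]C(C)=O`, and at the product `C#[C:9][O:7][CH2:3][O:6]C(C)=O`. What was the forecaster's first thought? The forecaster pictured a single event in which the carbonyl group of the small reactant inserts into the bond between the acetate oxygen and the alkyne carbon.

You can read the bookkeeping off the drawings yourself. C3-O6 forms. O7-C9 forms. O6-C9 breaks. C3-O7 drops to a single bond. The four reacting atoms C3, O7, C9 and O6 make a ring of four atoms at the transition state.

How did the reasoning go from there? The forecaster argued that a four-centre arrangement of this kind is orbitally unfavourable, so it expected the barrier to be a costly one. The forecaster thought the acetate oxygen a mediocre nucleophile toward the carbonyl carbon, because it held that the lone pairs of that oxygen are shared with the ester carbonyl. The forecaster reasoned that the same sharing should make the acetate a good leaving group from the alkyne carbon. The breaking bond was therefore expected to be noticeably stretched at the saddle point, while the new bond to the acetate oxygen should still be long. The forecaster judged that the alkyne carbon would be reluctant to accept attack by oxygen, which it thought would add to the barrier. In the forecaster's view the small carbonyl partner should at least keep the carbon side of the exchange easy. As for the look of the transition state, the forecaster expected something central between the two sides.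

Now to the calculation. What does the geometry of the saddle point look like? The calculation gives C3-O6 at 1.70 Å and O7-C9 at 1.65 Å and O6-C9 at 1.50 Å at the transition state. You need one convention before the bond orders: the bond orders are of Wiberg's kind, in the IAO basis and the charges are IAO charges, at B3LYP-D3(BJ)/def2-SVP on the data set's geometries. With that in hand, the calculation gives C3-O6 with a bond order of 0.57 at the transition state, O7-C9 with a bond order of 0.58 and O6-C9 with a bond order of 0.76. For the fourth bond of the ring it gives C3-O7 with a bond order of 1.20. How far has each bond come? C3-O6 stands at 60% of its change in bond order, O7-C9 stands at 52% of its change in bond order, and O6-C9 stands at 32% of its change in bond order. Over all of them, on average the three forming and breaking bonds stand at 48% of their change in bond order.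

How high is the barrier? A word on conventions comes before any energy: barriers are counted from the separate reactants, each as the data set optimised it on its own; unless something else is named they are given in electronic energy, in the gas phase, at B3LYP-D3/TZVP. The energies are the RGD1 data set's own, at B3LYP-D3/TZVP; the set assigned the saddle point to this reaction with a trained classifier and reports no path followed from it at a DFT level; bond orders and charges are ours, at B3LYP-D3(BJ)/def2-SVP on the data set's geometries. For the forward direction the calculation gives a 59.6 kcal/mol barrier in electronic energy at B3LYP-D3/TZVP in the gas phase (above the separate reactants, each as the data set optimised it on its own). Between the two sides it gives a reaction energy of -16.6 kcal/mol in electronic energy at B3LYP-D3/TZVP in the gas phase (between the molecules of the two sides, each as the data set optimised it on its own). For the way back it gives a reverse barrier of 76.2 kcal/mol in electronic energy at B3LYP-D3/TZVP in the gas phase (above the product as the data set optimised it on its own).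

That leaves the verdicts, one guess at a time. On the look of the saddle point: the blind forecast that the transition state would be central holds: the saddle point is central. On the new bond to the acetate oxygen: the blind forecast of 1.90 Å for C3-O6 at the transition state came out 0.20 Å too long. On the bond that breaks: the forecast of 1.85 Å for O6-C9 came out 0.35 Å too long. And on the energy: the blind forecast of 46.0 kcal/mol for the barrier in electronic energy at B3LYP-D3/TZVP in the gas phase (above the separate reactants, each as the data set optimised it on its own) came out 13.6 kcal/mol too low.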